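`O=[C:7]1[O:2][C@@H:3]2[CH:11]=[CH:1][C@@:5]1(F)[CH:9]=[C:8]2C1CC1>>O=[C:7]=[O:2].F[c:5]1[cH:1][cH:11][cH:3][c:8](C2CC2)[cH:9]1`

`O=[C:7]1[O:2][C@@H:3]2[CH:11]=[CH:1][C@@:5]1(F)[CH:9]=[CH:8]2>>O=[C:7]=[O:2].F[c:5]1[cH:1][cH:11][cH:3][cH:8][cH:9]1`

The two reactions shown share their class: either one, taken from left to right as drawn, is a retro-Diels-Alder loss of carbon dioxide from the bicyclic adduct of a 2-pyrone and an alkyne.

The cyclopropyl member and the hydrogen member share the skeleton of the left-hand side: one bicyclic lactone whose bridgeheads are C3, bonded to the ring oxygen O2, and C5, which bears fluorine and is bonded to the carbonyl carbon C7. The right-hand side of each holds two molecules, carbon dioxide and a fluorinated benzene ring: fluorobenzene itself in the hydrogen member, a fluorobenzene that also carries a cyclopropyl group in the cyclopropyl member. In both reactions C5-C7 and C3-O2 break. O2-C7 rises to a double bond in carbon dioxide. C5-C1, C5-C9, C11-C3 and C3-C8, single on the left-hand side, gain double-bond character in the benzene ring, and C1-C11 and C9-C8, double on the left-hand side, are bonds of that ring on the right-hand side. The one group that differs stands on C8, on both sides of each reaction: a hydrogen atom in the hydrogen member, a cyclopropyl group in the cyclopropyl member. C8 belongs to neither breaking bond; it is bonded directly to C3, an end of C3-O2, and C9 stands between C8 and C5, an end of C5-C7.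

Only the medium changes; the reaction energies stay electronic and at B3LYP-D3(BJ)/def2-SVP; a difference of 1.0 kcal/mol or less is too close to call; above that, the lower reaction energy is the more negative or less positive one; right-hand side less left-hand side, taken between the separate, relaxed molecules of the two sides: that is either member's reaction energy; the four numbers rest on the structures optimised in the gas phase. In the gas phase the cyclopropyl member shows a reaction energy of -50.9 kcal/mol, the hydrogen member one of -53.5 kcal/mol; the hydrogen member's reaction energy is the lower of the two, by 2.6 kcal/mol. The cyclopropyl member has a reaction energy of -49.0 kcal/mol in a conductor-like polarizable continuum model of toluene, the hydrogen member one of -51.6 kcal/mol, so that the hydrogen member lies 2.6 kcal/mol lower. Subtracting the cyclopropyl member's reaction energy from the hydrogen member's gives the energy of a formal exchange: the hydrogen member's reaction forwards, the cyclopropyl member's backwards. As the medium changes, the cyclopropyl member's reaction energy shifts by +1.9 kcal/mol, the hydrogen member's by +1.9 kcal/mol; the difference is -2.6 kcal/mol both times: unchanged to the tenth. The count for this class covers 326 pairs built from 245 reactions: one reaction energy shifts by 1.6 kcal/mol and a pair's difference by 0.1 kcal/mol (median sizes); in eight pairs out of ten the difference changes by 0.3 kcal/mol at most; 247 pairs can be ranked in the gas phase, and in the conductor-like model of toluene the ranking is unchanged in 239, reversed in none and lost, as too close, in 8; this pair was itself counted. If a further pair from the class is to be judged, the difference in the gas phase serves as the estimate in the conductor-like model of toluene, to within 0.3 kcal/mol eight times out of ten; the ranking is kept in 239 of 247 ranked pairs; the 0.1 kcal/mol of a difference compares with 1.6 kcal/mol for a reaction energy on its own: at least double; the counts compare one setting with the other and give no verdict on the continuum model. In this pair the difference is the same to the tenth at both settings, within the rule's 0.3 kcal/mol; the hydrogen member stays the lower member, in the gas phase and in the conductor-like model of toluene.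

How often such an estimate holds was counted on some computed cases of the class; for further cases it may hold less often.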